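Picture the forecaster looking at the two drawings; its first thought was that a carbon would have to hop between two neighbours of one central atom. Let me put the drawings before you as well. The reactant is `C/C=[C:6](/C)[NH:9][C:4](N)=[O:2]` and the product is `[H]/[N:9]=[C:4](\N)[O:2]/[C:6](C)=C\C`. What can you read off them yourself? C6-N9 breaks and C6-O2 forms. C4 is bonded to both N9 and O2, so the four reacting atoms close a ring of four at the saddle point. The drawings also show that C4-O2 drops to a single bond and that C4-N9 rises to a double bond.

How high did the forecaster set the barrier? The forecaster reasoned that a four-centre shift of this kind should be costly. It reasoned that the trigonal migrating carbon would have to bridge both heteroatoms with a single orbital lobe, and that no good overlap would be on offer to ease this. The forecaster thought that the stabilisation of the urea unit would be largely given up at the transition state. It thought that the methyl groups and the terminal amino group could give only some donation. From all this the forecaster expected a high barrier.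

Where did it place the transition state? The forecaster judged that the step should cost energy, since it held that the carbonyl arrangement would be the more stable connectivity. The forecaster concluded that the transition state should therefore be late. It expected the forming bond to be fairly short already, and it expected the breaking bond to be clearly stretched.

Now to the calculation, geometry before energy. The saddle point shows 1.88 Å for C6-O2 and 1.97 Å for C6-N9 at the transition state. A word on definitions before you read any bond order: the bond orders are of Wiberg's kind, in the IAO basis and the charges are IAO charges, at B3LYP-D3(BJ)/def2-SVP on the data set's geometries. How far has each bond come? For the forming one, C6-O2 has made 47% of its change in bond order at the transition state, and for the breaking one, C6-N9 has made 56% of its change in bond order. Averaged, the two forming and breaking bonds have made 52% of their change in bond order on average. The calculation also gives a C4-N9 bond order of 1.46 and a C4-O2 bond order of 1.28. The migrating carbon carries a charge of 0.25 e on C6, set between a charge of -0.51 e on N9 and a charge of -0.48 e on O2.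

Next the energies, and you need the convention: unless something else is named, an energy here is an electronic energy at B3LYP-D3/TZVP in the gas phase, and a barrier is counted from the reactant as the data set optimised it on its own. The energies are the RGD1 data set's own, at B3LYP-D3/TZVP; the set assigned the saddle point to this reaction with a trained classifier and reports no path followed from it at a DFT level; bond orders and charges are ours, at B3LYP-D3(BJ)/def2-SVP on the data set's geometries. The calculation gives a 65.2 kcal/mol barrier in electronic energy at B3LYP-D3/TZVP in the gas phase (above the reactant as the data set optimised it on its own). Between the two sides it gives a reaction energy of 19.6 kcal/mol in electronic energy at B3LYP-D3/TZVP in the gas phase (between the molecules of the two sides, each as the data set optimised it on its own). For the way back it gives a reverse barrier of 45.6 kcal/mol in electronic energy at B3LYP-D3/TZVP in the gas phase (above the product as the data set optimised it on its own).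

What became of each guess? Take them one at a time. On the height: the blind forecast of 45.0 kcal/mol for the barrier in electronic energy at B3LYP-D3/TZVP in the gas phase (above the reactant as the data set optimised it on its own) came out 20.2 kcal/mol too low. On the forming bond: the blind forecast of 1.90 Å for C6-O2 at the transition state came out 0.02 Å too long, which counts as a hit. On the breaking bond: the forecast of 2.00 Å for C6-N9 came out 0.03 Å too long, which counts as a hit. On the position of the saddle point: the blind forecast that the transition state would be late does not hold: the saddle point is central.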